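Notes on the bonds to make and break, by label, in `C/[N:2]=[C:5](\C(F)(F)F)[N:6]=[N+:4]=[N-:8]>>C[n:2]1[c:5](C(F)(F)F)[n:6][n:4][n:8]1`.

The step drawn here, read from left to right, is an azide-tetrazole ring closure.

N2-N8 forms, and that is the one new bond; no atom leaves its partner. N2-C5 and N4-N6 drop to single bonds, and C5-N6 rises to a double bond. The open-chain reactant is an imidoyl azide. N2 carries a methyl group and a double bond to C5. C5 carries a trifluoromethyl group and the azide chain, which is attached through N6 and runs N6, N4, N8. N4 has a formal plus charge and N8, the chain end, a formal minus charge. Across N2-C5 the drawing has the methyl group cis to the trifluoromethyl group and trans to the azide chain. The product is a tetrazole with no formal charges: a five-membered ring of N2, C5, N6, N4 and N8, four nitrogens and one carbon.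

Every structure stays as optimised in the gas phase; a solvent model changes the energy alone; the level is B3LYP-D3(BJ)/def2-SVP throughout, and the kind of energy is electronic; the zero of every barrier is the reactant at its lowest located minimum. The barrier of this step is 14.6 kcal/mol in the gas phase, 14.4 kcal/mol in a conductor-like polarizable continuum model of toluene: a change of -0.2 kcal/mol. Looking at all 414 counted steps of this class, eight of ten shifts lie from -0.9 kcal/mol to -0.2 kcal/mol, around a median of -0.6 kcal/mol; this step is one of the counted; it lies at the upper edge of that span. When a further step of the class is taken up, the class's rule gives that step's barrier in the conductor-like model of toluene as the one in the gas phase less 0.6 kcal/mol; the margin that goes with the estimate is 0.4 kcal/mol, the span's greatest distance from the median; the margin takes up the spread of the shift: how near a continuum model comes to a real solvent is another matter; more than half of the median shift is margin here (0.4 kcal/mol of 0.6 kcal/mol): the direction carries to a further step, the size much less so. Carried out on this step, the rule gives 14.6 kcal/mol less 0.6 kcal/mol, that is 14.0 kcal/mol, beside 14.4 kcal/mol computed in the conductor-like model of toluene; the two lie 0.4 kcal/mol apart, inside the margin; had nothing been taken off, only 0.2 kcal/mol would lie between the two: this step is served better without the rule.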